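In `C[S@:3](=O)[O:5][CH2:2][C:8](c1ccc(Br)cc1)=[CH2:1]>>C[S@@:3](=O)([CH2:1][C:8](c1ccc(Br)cc1)=[CH2:2])=[O:5]`, the sulfur S3 carries a methyl group and a terminal oxygen, and O5 joins it to the methylene carbon C2. The neighbouring carbon C8 bears a bromophenyl group and is double-bonded to the terminal methylene carbon C1. The step drawn here, read from left to right, is a [2,3] rearrangement of an allyl sulfinate to an allyl sulfone. The drawing fixes the bookkeeping: C1-S3 forms, C2-O5 breaks, C8-C2 rises to a double bond, C1-C8 drops to a single bond, and O5-S3 rises to a double bond. At the transition state, the reacting atoms form a ring of five atoms.

From the structures the forecaster reasoned that a weaker sulfur-oxygen single bond and a carbon-oxygen bond would give way to a carbon-sulfur bond and a sulfur-oxygen double bond, though it mistakenly took the carbon-sulfur bond to be much stronger, when the gain in strength lies in the sulfur-oxygen double bond. It expected the sulfone to be a thermodynamic sink. The forecaster pictured a compact and well organised cyclic transition state. It expected the sulfur lone pair to be a good nucleophile toward C1. It supposed that the aryl group on C8 should stabilise charge build-up at that carbon (probably a mistake, since an allyl unit carries charge mainly at its ends and C8 is the middle carbon). Even so, bond reorganisation and some charge separation should still demand energy.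

The height of the saddle point comes next, and a convention must be fixed for it: unless something else is named, an energy here is an electronic energy at ωB97M-V/def2-TZVP on geometries from B3LYP-D3(BJ)/def2-SVP in the gas phase, and a barrier is counted from the reactant at its lowest located minimum. The calculation gives a barrier of 36.0 kcal/mol in electronic energy above the reactant at its lowest located minimum at ωB97M-V/def2-TZVP//B3LYP-D3(BJ)/def2-SVP in the gas phase. Concerning the height of this climb, the blind forecast of 25.0 kcal/mol for the barrier in electronic energy above the reactant at its lowest located minimum at ωB97M-V/def2-TZVP//B3LYP-D3(BJ)/def2-SVP in the gas phase lies 11.0 kcal/mol under the calculated value.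

The other kinds of energy can now be taken in turn. Zero-point energy enters with a barrier of 34.6 kcal/mol in electronic energy with zero-point energy above the reactant at its lowest located minimum at ωB97M-V/def2-TZVP//B3LYP-D3(BJ)/def2-SVP in the gas phase. Enthalpy comes to a barrier of 34.4 kcal/mol in enthalpy above the reactant at its lowest located minimum at ωB97M-V/def2-TZVP//B3LYP-D3(BJ)/def2-SVP in the gas phase. The harmonic treatment of free energy yields a barrier of 35.3 kcal/mol in free energy (harmonic, 1 atm) above the reactant at its lowest located minimum at ωB97M-V/def2-TZVP//B3LYP-D3(BJ)/def2-SVP in the gas phase.

The treatment of low modes after Grimme gives each vibration an entropy between that of a harmonic oscillator and that of a free rotor, closer to the rotor the softer the vibration, while zero-point energy and enthalpy stay harmonic. With this treatment, the step has a barrier of 35.0 kcal/mol in free energy (low modes after Grimme, 1 atm) above the reactant at its lowest located minimum at ωB97M-V/def2-TZVP//B3LYP-D3(BJ)/def2-SVP in the gas phase.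

The standard state comes last. The harmonic treatment then yields a barrier of 35.3 kcal/mol in free energy (harmonic, 1 M) above the reactant at its lowest located minimum at ωB97M-V/def2-TZVP//B3LYP-D3(BJ)/def2-SVP in the gas phase, and the treatment after Grimme yields a barrier of 35.0 kcal/mol in free energy (low modes after Grimme, 1 M) above the reactant at its lowest located minimum at ωB97M-V/def2-TZVP//B3LYP-D3(BJ)/def2-SVP in the gas phase.

What remains is where the step leads. The path ends with a reaction energy of -10.0 kcal/mol in electronic energy between the minima at the two ends of the path at ωB97M-V/def2-TZVP//B3LYP-D3(BJ)/def2-SVP in the gas phase. It also carries a reaction energy of 5.5 kcal/mol in electronic energy between the minima at the two ends of the path at B3LYP-D3(BJ)/def2-SVP in the gas phase. The two sides have a reaction energy of -11.1 kcal/mol in electronic energy between the separate, relaxed molecules of the two sides at ωB97M-V/def2-TZVP//B3LYP-D3(BJ)/def2-SVP in the gas phase. The blind forecast of -26.0 kcal/mol for the reaction energy in electronic energy between the separate, relaxed molecules of the two sides at ωB97M-V/def2-TZVP//B3LYP-D3(BJ)/def2-SVP in the gas phase lies 14.9 kcal/mol under the calculated value.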